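Question: what does exchanging the ethyl group of `CCc1ccc[n:5][c:2]1[N:4]=[N+:7]=[N-:6]` for the trifluoromethyl group of `[N-]=[N+]=Nc1ncccc1C(F)(F)F` do to the barrier of the ring closure, and what does it do to the transition state?

In both azides the chain N4, N7, N6 stands on C2, and C2 is bonded to the ring nitrogen N5. The chain end N6 and the ring nitrogen N5 are the two atoms that become bonded: N5-N6 forms and closes a ring through C2, N4 and N7. The varied group sits on the ring carbon next to C2, on the other side of C2 from N5. It stands on neither atom of the new bond, and it lies next to C2, a reacting atom. Everything else in the two molecules is the same.

From the structures the forecaster reasoned that the lone pair of N5 would attack N6. Positive character should then grow on N5 and on the pyridine ring in the transition state, with negative charge passing onto the azide chain. Anything that improves N5 as a donor should bring the barrier down. The forecaster judged the ethyl group a weak donor that would leave the lone pair of N5 about as available as in the bare ring. The trifluoromethyl group was thought to be a strong inductive acceptor that would pull density out of the ring and destabilise the cationic character at N5. The forecaster also expected that group to trim the conformational part of the barrier, and it reasoned that this would soften the electronic effect without overturning it. The forecaster concluded that the ethyl member would have the lower barrier and gave the gap as a figure.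

Energies are given in electronic energy at ωB97M-V/def2-TZVP//B3LYP-D3(BJ)/def2-SVP in the gas phase, unless something else is named, and a barrier is counted from the reactant at its lowest located minimum. On the order of the two members, the blind forecast that the ethyl member would have the lower barrier holds: the barrier in electronic energy above the reactant at its lowest located minimum at ωB97M-V/def2-TZVP//B3LYP-D3(BJ)/def2-SVP in the gas phase for the trifluoromethyl member, 20.5 kcal/mol, is higher than that for the ethyl member, 19.3 kcal/mol. The blind forecast of 2.5 kcal/mol for the gap by which the ethyl member would lie below the other, both barriers taken in electronic energy above the reactant at its lowest located minimum at ωB97M-V/def2-TZVP//B3LYP-D3(BJ)/def2-SVP in the gas phase, came out 1.3 kcal/mol too large, which counts as a hit. For the one change made, the barrier in electronic energy above the reactant at its lowest located minimum at ωB97M-V/def2-TZVP//B3LYP-D3(BJ)/def2-SVP in the gas phase of the trifluoromethyl member lies 1.2 kcal/mol above that of the ethyl member.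

The two transition states come next. By bond order is meant the Wiberg bond order in the IAO basis, by charge the IAO charge, at B3LYP-D3(BJ)/def2-SVP. How far along the path does each saddle point stand? The transition state is early in both members. Turning to the two ends of N5-N6, the two members are about the same in the charge on N5 and the charge on N6, all at the transition state.

The step ends at `CCc1cccn2nnnc12` for the ethyl member and at `FC(F)(F)c1cccn2nnnc12` for the trifluoromethyl member. The reaction energy in electronic energy between the separate, relaxed molecules of the two sides at ωB97M-V/def2-TZVP//B3LYP-D3(BJ)/def2-SVP in the gas phase for the trifluoromethyl member, -3.3 kcal/mol, is higher than that for the ethyl member, -6.1 kcal/mol.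

The geometry optimisations carry their own energies, and there the barrier in electronic energy above the reactant at its lowest located minimum at B3LYP-D3(BJ)/def2-SVP in the gas phase for the ethyl member, 19.5 kcal/mol, is lower than that for the trifluoromethyl member, 21.0 kcal/mol.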